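`FC(F)[CH2:7][OH:3].C[CH:6]=[O:2]>>FC(F)[CH:7]=[O:3].C[CH2:6][OH:2]`

`Brc1ccc([CH2:7][OH:3])cc1.C[CH:6]=[O:2]>>Brc1ccc([CH:7]=[O:3])cc1.C[CH2:6][OH:2]`

The two reactions drawn here belong to one class: read from left to right, each is an uncatalysed transfer of two hydrogens from an alcohol to a carbonyl group.

Single change: the group on C7. The difluoromethyl member has a difluoromethyl group there, a carbon with two fluorines and one hydrogen. The 4-bromophenyl member has a 4-bromophenyl group there, a benzene ring joined to C7 through one ring carbon, with bromine on the ring carbon opposite. The rest of the drawing is shared. Each member starts from a primary alcohol: C7 carries O3, O3 carries H3, and C7 also carries H7. The partner in both is acetaldehyde, with C6 as the carbonyl carbon, O2 as the carbonyl oxygen and a methyl group on C6. Bond changes, the same for both members: H7-C7 and O3-H3 break, H7-C6 and H3-O2 form. C7-O3 rises to a double bond and C6-O2 drops to a single bond. Note for later: the varied group sits directly on C7, the carbon whose bond to H7 breaks. Products: acetaldehyde becomes ethanol, with the former H7 on C6 and the former H3 on O2. The alcohol becomes an aldehyde with C7 as its carbonyl carbon: difluoroacetaldehyde in the difluoromethyl member, the aldehyde bearing the 4-bromophenyl group in the 4-bromophenyl member.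

Both members' barriers are counted from the separated molecules; the kind of energy and the level stay the same throughout: electronic energy, at B3LYP-D3(BJ)/def2-SVP; at 1.0 kcal/mol or less a gap counts as too close to call; no structure is optimised anew in the solvent model: the geometries are the gas-phase ones.

The difluoromethyl member's barrier stands at 23.6 kcal/mol and the 4-bromophenyl member's at 17.4 kcal/mol in the gas phase; between the two lies a gap of 6.2 kcal/mol, the 4-bromophenyl member being the lower.

In a conductor-like polarizable continuum model of toluene one finds a barrier of 24.9 kcal/mol for the difluoromethyl member and of 18.8 kcal/mol for the 4-bromophenyl member, a gap of 6.1 kcal/mol with the 4-bromophenyl member as the lower.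

With the change of medium the difluoromethyl member's barrier moves by +1.3 kcal/mol and the 4-bromophenyl member's by +1.4 kcal/mol; taken as the 4-bromophenyl member's barrier less the difluoromethyl member's, the gap is -6.2 kcal/mol in the gas phase and -6.1 kcal/mol in the conductor-like model of toluene, a move of 0.1 kcal/mol.

Among 250 counted pairs that 226 reactions of the class form, a barrier's move has a median size of 1.4 kcal/mol, a gap's move one of 0.2 kcal/mol, and eight of ten gaps move by no more than 0.5 kcal/mol; 136 of the pairs have a gap that is called in the gas phase: in the conductor-like model of toluene the order is kept in 121 of these, turned round in none and too close to call in 15; the count takes in this pair too.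

Where a further pair of the class comes in, the gap in the gas phase carries over to the conductor-like model of toluene as it is, within 0.5 kcal/mol in eight cases of ten; a barrier by itself moves by 1.4 kcal/mol in the median, at least twice as far as a gap (0.2 kcal/mol); how true the continuum model is lies outside these numbers.

This pair's gap moves by 0.1 kcal/mol, within the allowance of 0.5 kcal/mol; the pair's order holds: the 4-bromophenyl member has the lower barrier in the gas phase and in the conductor-like model of toluene.

How often such an estimate holds was counted on some computed cases of the class; for further cases it may hold less often.

Outside that comparison, on the same geometries, the more reliable ωB97M-V/def2-TZVP gives gas-phase barriers of 32.9 kcal/mol for the difluoromethyl member and 26.7 kcal/mol for the 4-bromophenyl member.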